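`FC(F)(F)[C:3]([CH:1]=[C:8]=[O:9])=[O:7].C[Si](C)(C)C[CH:4]=[O:10]`

A trifluoromethyl group sits on C3 and a trimethylsilylmethyl group sits on C4, and these are the two groups beside the reacting atoms in the reaction as drawn: `FC(F)(F)[C:3]([CH:1]=[C:8]=[O:9])=[O:7].C[Si](C)(C)C[CH:4]=[O:10]>>C[Si](C)(C)C[C@@H:4]1[O:7][C:3](C(F)(F)F)=[CH:1][C:8](=[O:9])[O:10]1`.

The step drawn here, read from left to right, is a [4+2] cycloaddition of an alpha-oxoketene with a carbonyl compound to a 1,3-dioxin-4-one.

What is each molecule? The oxoketene `FC(F)(F)[C:3]([CH:1]=[C:8]=[O:9])=[O:7]` has a carbonyl carbon, C3, double-bonded to O7 and joined by a single bond to C1. C1 bears one hydrogen and is double-bonded to C8, and C8 is double-bonded to O9. The atoms C1, C8 and O9 are the ketene unit. The aldehyde `C[Si](C)(C)C[CH:4]=[O:10]` has its carbonyl carbon, C4, double-bonded to O10. C4 also bears one hydrogen and a methylene group, and that methylene group carries the trimethylsilyl group.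

Which atoms of the two molecules become joined? O7 of the oxoketene joins C4 of the aldehyde, and O10 of the aldehyde joins C8 of the ketene unit. Two bonds form: O7-C4 and C8-O10.

What becomes of the drawn double bonds? O7-C3 drops to a single bond. C1-C8 drops to a single bond. C4-O10 drops to a single bond. C3-C1 rises to a double bond.

Does any atom leave? Every atom of both molecules stands in the product, and the step has one product.

What is new in that product? The structure `C[Si](C)(C)C[C@@H:4]1[O:7][C:3](C(F)(F)F)=[CH:1][C:8](=[O:9])[O:10]1` holds a six-membered ring of four carbons and two oxygens. C4 now bears O7, O10, its hydrogen and the trimethylsilylmethyl group, and it is drawn as a stereocentre. C8 bears O9 as a carbonyl oxygen, along with O10.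

Both barriers are electronic energies in the gas phase, counted from the complex of the two partners, on geometries from B3LYP-D3(BJ)/def2-SVP. The two molecules first bind to a complex that lies 11.8 kcal/mol below them at B3LYP-D3(BJ)/def2-SVP; the saddle point lies above that complex and 5.5 kcal/mol below the separated molecules: hence the barriers here count from the complex. The depth of the complex is no sharp number here: in a double-zeta basis close partners borrow each other's basis functions, and that lowers both the complex and the transition state by a few kcal/mol against the separated molecules.

From B3LYP-D3(BJ)/def2-SVP to ωB97M-V/def2-TZVP this step's barrier goes from 6.3 kcal/mol to 7.7 kcal/mol: by +1.4 kcal/mol. The 248 steps of its class computed alike show +3.2 kcal/mol in the median for that change, eight of ten between +2.1 kcal/mol and +3.8 kcal/mol: this step lies under the lower end of that span. What to allow for on a next step of this class computed alike: 1.1 kcal/mol around the barrier at B3LYP-D3(BJ)/def2-SVP with the class's median added, as in eight of ten or more of these steps. This step's own sum, 9.5 kcal/mol, misses its barrier at ωB97M-V/def2-TZVP by 1.8 kcal/mol: more than the allowance; without the median added the miss is 1.4 kcal/mol; this step is itself among the 248 steps counted.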